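At the reactant end of the path, before any bond has started to change, the molecule is `C=C(F)CCC(=C)F`, an open chain of six carbon atoms with two carbon-carbon double bonds and two fluorine atoms. With labels on the reacting atoms, the step as drawn is `F[C:2](=[CH2:1])[CH2:6][CH2:4][C:3](F)=[CH2:5]>>F[C:2]([CH2:1][CH2:5][C:3](F)=[CH2:4])=[CH2:6]`. As drawn, from left to right, this step is a Cope rearrangement.

In the reactant, C1 is a terminal methylene carbon joined by a double bond to C2, and C5 is a terminal methylene carbon joined by a double bond to C3. C2 and C3 each carry one fluorine atom. C6 and C4 are the two methylene carbons of the saturated link between these fluorinated carbons: C2 is bonded to C6, C6 to C4, and C4 to C3. Read along the chain, the atoms stand in the order C1, C2, C6, C4, C3, C5. All six carbons of the molecule are reacting atoms.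

The two ends of this chain, C1 and C5, are the atoms that become bonded: C1-C5 forms. The bond in the middle of the chain is the one that goes: C6-C4 breaks. The double bonds shift within the three-carbon units C1, C2, C6 and C5, C3, C4. C1-C2 drops to a single bond, and C3-C5 drops to a single bond. C2-C6 rises to a double bond, and C4-C3 rises to a double bond.

In the product, C6 and C4 are the terminal methylene carbons, and C1 and C5 form the saturated link: C2 is bonded to C1, C1 to C5, and C5 to C3. The fluorine atoms remain on C2 and C3, and both carbon-fluorine bonds stay outside the set of bonds that change. Each fluorine therefore sits on the middle carbon of a three-carbon unit. The four carbons at the ends of these units, C1, C6, C4 and C5, each bear two hydrogens and carry no other group. Written without labels, the product is `C=C(F)CCC(=C)F`, the same molecule as the reactant, with the roles of its methylene carbons exchanged.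

At the saddle point the reacting atoms form a ring of six atoms, in the shape of a chair.

Energies are electronic, at B3LYP-D3(BJ)/def2-SVP in the gas phase, counted from the minimum at the reactant end of the path; how far a bond has come means the share made of its change in Wiberg bond order between the path's two ends. 35.3 kcal/mol is the barrier, 0.0 kcal/mol the reaction energy. The saddle point in numbers: C1-C5 2.05 Å (bond order 0.49) and C6-C4 2.05 Å (bond order 0.49). On the mean the two forming and breaking bonds have come 50% of their way at the saddle point; the 509 steps of its class computed alike show a median of 49%, eight of ten between 47% and 53%: this step lies inside that span. These steps split at their median reaction energy, -2.0 kcal/mol: the half with the lower reaction energies has its saddle points at a median of 48%, the other half at 50%: in this class the bonds have come less far at the saddle points of the steps with the lower reaction energies; this step is of the half with the higher reaction energies. Taken class by class, 87 classes computed alike: the classes' saddle points lie at a median of 27% in the third with the most downhill median reaction energies (-107.9 kcal/mol to -31.5 kcal/mol), 39% in the middle third, 51% in the third at the uphill end (-9.5 kcal/mol to +39.7 kcal/mol); this step's class, at -2.0 kcal/mol, belongs to the last third; for related steps textbooks know this direction, the more downhill the earlier the saddle point, as the Hammond postulate. On a next step of this step's class allow for 4 points to either side of the class's median: eight of ten or more of its steps lie within that; less far the lower that next step's reaction energy.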